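Bonds to be made and broken, atom labels as in `C/[CH:1]=[NH+:5]/[CH-:6]C.[CH4:4]>>C[CH2:1][NH:5][CH:6](C)[CH3:4]`: C6-C4 forms, C1-H4 forms, C4-H4 breaks. The bonds that change in this step: a carbon-carbon bond forms, a carbon-hydrogen bond forms, a carbon-hydrogen bond breaks and a carbon-nitrogen double bond becomes a single bond; the members of its class, steps that start from two molecules, drawn from a public data set and recomputed here, share this pattern. The class takes in which changing bonds share an atom and leaves out all else in a structure; in size the members go up to 10 non-hydrogen atoms. The larger reactant, `C/[CH:1]=[NH+:5]/[CH-:6]C`, is an open chain of five heavy atoms: a methyl group on C1, a double bond from C1 to N5, a single bond from N5 to C6, and a methyl group on C6. C1, N5 and C6 each carry one hydrogen. N5 has a formal positive charge and C6 next to it a formal negative charge, which leaves the molecule neutral overall. The other reactant, `[CH4:4]`, is methane, with C4 as its carbon and H4 as one of its four hydrogens. Methane is split across the two carbon ends of the chain: H4 goes to C1, and C4 goes as a methyl group to C6, the carbon with the negative charge. C1-N5 drops to a single bond. At the saddle point the reacting atoms form a ring of five atoms: C1, H4, C4, C6 and N5. The product `C[CH2:1][NH:5][CH:6](C)[CH3:4]` is a neutral secondary amine. Its C1 is now a methylene carbon carrying the former H4, which makes an ethyl group on N5, and its C6 now carries two methyl groups, one of them C4, which makes an isopropyl group on N5. Electronic energies in the gas phase, barriers from the separated molecules; both levels on geometries from B3LYP-D3(BJ)/def2-SVP. This step's barrier is 33.3 kcal/mol at B3LYP-D3(BJ)/def2-SVP and 34.9 kcal/mol at ωB97M-V/def2-TZVP: it moves by +1.6 kcal/mol. Eight of ten of the 78 steps of its class computed alike show a move between +1.0 kcal/mol and +6.3 kcal/mol, with a median of +3.1 kcal/mol: this step lies inside that span. A median move of +3.1 kcal/mol is less than the scatter around it: the allowance counts for more than the median; for a next step computed alike expect the barrier at ωB97M-V/def2-TZVP within 3.2 kcal/mol of its barrier at B3LYP-D3(BJ)/def2-SVP plus the class's median: in the class itself that held for eight of ten or more of the steps. Left as it stands, this step's 33.3 kcal/mol at B3LYP-D3(BJ)/def2-SVP lies 1.6 kcal/mol from its barrier at ωB97M-V/def2-TZVP; with the median added the sum reads 36.4 kcal/mol and misses by 1.5 kcal/mol: within the allowance. The 78 steps counted include this step.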